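In `Brc1ccc(/[CH:5]=[S+:8]/[O-:4])cc1`, C5 is the carbon of the carbon-sulfur double bond, and it carries one hydrogen and a benzene ring with a bromine atom at the position opposite C5. S8 sits next to it with a formal plus charge, and O4, on S8, has a formal minus charge. S8 has only these two neighbours, C5 and O4. In `C[C:7]#[C:3]Br`, the triple bond joins C7 and C3. C7 carries a methyl group and C3 carries a bromine atom, and these are the only two substituents on the triple bond. The atoms C5, S8 and O4 make a chain of three, and C7 and C3 are the pair of carbons that meets its two ends.

The whole change as drawn is `Brc1ccc(/[CH:5]=[S+:8]/[O-:4])cc1.C[C:7]#[C:3]Br>>C[C:7]1=[C:3](Br)[O:4][S:8][C@@H:5]1c1ccc(Br)cc1`. In the same step, C5-C7 forms as a new bond at one end of the chain and O4-C3 forms as a new bond at the other, so two bonds form. C5-S8 drops to a single bond, and C7-C3 drops to a double bond. At the transition state, the reacting atoms form a ring of five atoms.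

The product, `C[C:7]1=[C:3](Br)[O:4][S:8][C@@H:5]1c1ccc(Br)cc1`, is a neutral five-membered ring that runs from C5 through C7, C3, O4 and S8 and back to C5. The methyl group stays on C7 and the bromine atom stays on C3, so these two groups sit at the two ends of the ring's carbon-carbon double bond, and C3 now also bears O4. C5 keeps its hydrogen and its bromine-bearing benzene ring. With S8 and C7 as its other two neighbours, C5 is a stereocentre in the product. S8 is now bonded to C5 and O4 alone, and the formal charges on S8 and O4 are gone.

For this reaction's class there is a card, counted over 39 reactions that we computed ourselves; as drawn, each is a 1,3-dipolar cycloaddition of a sulfine (a thiocarbonyl oxide) to an alkyne, and each has a path that joins its two ends; all of them pair a thiocarbonyl S-oxide with a disubstituted alkyne, and vary in the group trans to the oxygen on the thiocarbonyl S-oxide's hydrogen-bearing carbon and in the group on the triple bond across from the methyl group; of this reaction the same holds, and the card was counted without it. A barrier counts from the separated molecules; all energies are electronic, at ωB97M-V/def2-TZVP//B3LYP-D3(BJ)/def2-SVP in the gas phase. Eight of ten barriers of the card lie between 17.9 kcal/mol and 24.1 kcal/mol; the median, 21.2 kcal/mol, is the estimate for this reaction. Tried on its own members, each left out in turn, the median of the others misses the calculated barrier by 2.0 kcal/mol on the mean; 49% of these estimates lie within two kcal/mol. This reaction's calculated barrier is 20.9 kcal/mol. Against the card's middle eight tenths this barrier lies inside the span. At 0.3 kcal/mol too high, the estimate's miss is smaller than the card's mean error of 2.0 kcal/mol. At the saddle point, for C5-C7 the card's middle eight tenths run from 2.16 Å to 2.31 Å; the median of all, 2.28 Å, is the estimate; the calculated length, 2.30 Å, lies 0.02 Å from it; for O4-C3 the card's middle eight tenths run from 2.09 Å to 2.28 Å; the median of all, 2.20 Å, is the estimate; the calculated length, 2.13 Å, lies 0.07 Å from it. Of the two forming bonds, estimate and calculation have the same one as the longer: C5-C7. Judged by how far the bond changes have come, the transition state is early.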